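Let me read this step as drawn: `CCS[C@@](C)([N@@H+:7]1CCC[C@@H]1C(=O)N(C)c1c(C)cccc1C)[O-:1].c1ccc[nH:10][c:2]1=[O:6]>>[N:7]1([C@H](CCC1)C(N(C)c1c(cccc1C)C)=O)[C@](SCC)([OH:1])C.[c:2]1([OH:6])[n:10]cccc1`.

The forecaster pictured the pyridone as a shuttle working at both ends. The step is a proton relay through 2-pyridone which converts a zwitterionic tetrahedral adduct into the neutral one.

I commit to what the drawing gives me. In the substrate, N7 bears H7 and a positive charge. O1 bears a negative charge. Both sit on one carbon, which also carries a methyl group and an ethylthio group. In the pyridone, N10 bears H10, and O6 is double-bonded to C2. Two bonds form: O1-H10 and H7-O6. Two bonds break: N7-H7 and N10-H10. O6-C2 drops to a single bond in the product.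

Now the forecaster's reasoning. It reasoned that such a separation of charge would be very high in energy. It expected the substrate to be strongly driven toward the neutral product. The forecaster expected the barrier to come mainly from reorganising the ring of contacts around the two protons.

Next, the two protons. The forecaster argued that a bare alkoxide would be much more basic than the pyridone nitrogen. It expected H10 to sit mostly on O1 at the saddle point. It judged the ammonium proton to be fairly acidic. It expected O6 to become much more basic once N10 lost its proton. The forecaster expected H7 to sit closer to N7 but clearly stretched. It reasoned that the exothermic step would keep the transition state early for this proton.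

I turn to the calculation.

Both geometries and energies stem from the neural network potential OrbMol v2.

Barriers count from the minimum at the start of the path, in gas-phase electronic energy, if nothing else is said; at the reactant end the molecules form one complex.

How large is the barrier? This step has a 3.9 kcal/mol barrier. The blind guess of 2.0 kcal/mol for the barrier proved 1.9 kcal/mol too low. One starting conformer lies behind the barrier.

I move on to the bonds. GFN2-xTB supplied the Wiberg bond orders. How far has each bond changed at the saddle point? Around H10 I read O1-H10 with a bond order of 0.43 in the transition state and N10-H10 with a bond order of 0.45. Around H7 I read N7-H7 with a bond order of 0.73 and H7-O6 with a bond order of 0.16. In the pyridone ring I read O6-C2 with a bond order of 1.43.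

Now the lengths, picture by picture. The reactant has N7-H7 measuring 1.03 Å at the start of the path and N10-H10 at 1.06 Å at the start of the path. The product has O1-H10 of length 0.99 Å at the product end of the path and H7-O6 at 0.99 Å in the path's last minimum.

Between these two pictures stands the saddle point. I take H10 at O1. The computed structure has O1-H10 at 1.22 Å at the saddle point. The forecast of 1.10 Å for O1-H10 proved 0.12 Å too short. H7-O6 at the transition state, 1.55 Å, is longer than O1-H10, 1.22 Å. On the pyridone side of H10, I find N10-H10 measuring 1.27 Å at the saddle point.

One bond remains, the one that holds H7 on N7. The same structure has N7-H7 measuring 1.08 Å at the saddle point. The forecast of 1.20 Å for N7-H7 ended up 0.12 Å too long. The potential imitates ωB97M-V/def2-TZVPD. A fit to DFT on steps of this kind lowered the energy of the saddle point by three tenths of a kcal/mol.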